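`C[C:2]1(C)OC(N)[C:3]1(O)[OH:6]`

The ring of atoms in which the bonds change has, at the saddle point, four members: C2, C3, O6 and H6. Which molecule carries these atoms, and what does it become? The step as drawn is `C[C:2]1(C)OC(N)[C:3]1(O)[OH:6]>>C[CH:2](C)OC(N)[C:3](O)=[O:6]`.

The steps of one class all share one pattern of changing bonds between the same elements; in this step a carbon-hydrogen bond forms, a carbon-carbon bond breaks, a hydrogen-oxygen bond breaks and a carbon-oxygen single bond becomes a double bond; the members are steps that start from one molecule, taken from two public data sets and computed anew. For the class it counts which bonds change and which of them share an atom, nothing else in the molecule; no member has more than 10 non-hydrogen atoms.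

What is the reactant? It is a saturated four-membered ring of carbon, carbon, carbon and oxygen. C2 is bonded directly to C3, and on the other side of the ring the ring oxygen and a ring carbon link them. That ring carbon bears an amino group and one hydrogen.

What sits at the reacting atoms? C2 bears two methyl groups and the ring oxygen, besides its bond to C3. C3 bears two hydroxyl groups, one of them the O6-H6 group, and the ring carbon with the amino group. H6 is bonded to O6 alone.

Which bonds change between these atoms? C2-C3 breaks, and the ring opens there. O6-H6 breaks and C2-H6 forms in the same step. C3-O6 rises to a double bond.

What is new in the product? It is an open chain, `C[CH:2](C)OC(N)[C:3](=[O:6])O`. C2 now bears the former H6 and belongs to an isopropyl group on the ether oxygen. C3 is the carbon of a carboxylic acid group, with O6 as its doubly bonded oxygen.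

B3LYP-D3(BJ)/def2-SVP for energies, geometries and harmonic frequencies alike, an ideal gas at 298.15 K and 1 atm; in this class one molecule passes through the saddle point, and barriers count from the minimum at the reactant end of the path. A Gibbs free energy of activation adds to the electronic barrier the changes in zero-point energy, thermal enthalpy and, times minus the temperature, entropy. This step's barrier goes from 64.8 kcal/mol in electronic energy to 60.7 kcal/mol in free energy: by -4.1 kcal/mol. -0.2 kcal/mol is the entropy term by itself: translation and nearly all rotation of the single molecule carry through to the saddle point unchanged. 191 steps counted for the class: a median correction of -5.2 kcal/mol, four in five between -6.4 kcal/mol and -3.9 kcal/mol; this step's correction lies inside that range. For a further step of the class: its electronic barrier less 5.2 kcal/mol, margin 1.3 kcal/mol: enough in at least four of five counted steps. Checked on this step itself: 59.6 kcal/mol from the rule, 60.7 kcal/mol from the calculation, a distance of 1.1 kcal/mol, inside the margin.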